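For the reaction `CC(C)[NH:9][CH3:5].[H]/[N:2]=[N:1]/[H]>>CC(C)[N:9]=[CH2:5].[NH2:1][NH2:2]`, how high is the barrier, and which of the two new bonds to hydrogen, N2-H5 or N1-H9, is further along at the transition state? The answer is wanted in the following convention. The RGD1 data set reports no path followed from this saddle point at a DFT level; it assigned the saddle point to this reaction with a trained classifier. The saddle point and the energies are the set's: electronic energies at B3LYP-D3/TZVP in the gas phase, each side as the set optimised it, each molecule on its own. Ours, at B3LYP-D3(BJ)/def2-SVP on the set's geometries, are the bond orders (Wiberg, IAO basis) and the IAO charges.

The solution begins with the drawn structures. In the amine `[CH3:5][NH:9]C(C)C`, N9 carries H9 and the neighbouring methyl carbon C5 carries H5. The second reactant, `[H]/[N:2]=[N:1]/[H]`, holds a double bond between N1 and N2. In the products the former H5 sits on N2 and the former H9 on N1. Hence C5-H5 breaks and N9-H9 breaks, while N2-H5 forms and N1-H9 forms. C5-N9 rises to a double bond, and N1-N2 drops to a single bond. The reacting atoms N1, N2, H5, C5, N9 and H9 form a ring of six atoms at the transition state.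

How far has each hydrogen transfer come at the saddle point? For the hydrogen on carbon, the computed bond orders show that C5-H5 has made 65% of its change in bond order at the transition state, and N2-H5 has made 64% of its change in bond order. For the hydrogen on nitrogen, N9-H9 has made 32% of its change in bond order, and N1-H9 has made 31% of its change in bond order. On the two new bonds: at the transition state, N2-H5 is further along than N1-H9. The distances tell where the hydrogens sit: N2-H5 at the transition state, 1.20 Å, is shorter than N1-H9, 1.48 Å.

How high is the saddle point? The calculation gives a 21.6 kcal/mol barrier above the separate reactants. What do the products add? The step has a -9.8 kcal/mol reaction energy. The back reaction meets a reverse barrier above the separate products that comes to 31.4 kcal/mol.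

Answer: a barrier of 21.6 kcal/mol above the separate reactants at B3LYP-D3/TZVP; N2-H5 further along than N1-H9 at the transition state.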